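How high is the barrier when an amino group closes a ring onto a gold-held alkyne? The step reads `[Au+:4]<-1(<-[P:1](c2ccccc2)(c2ccccc2)c2ccccc2)<-[C:2](#[C:5]1c1c(nc(nc1OCc1ccccc1)SC)[NH2:3])C>>[Au:4](<-[P:1](c1ccccc1)(c1ccccc1)c1ccccc1)[C:5]1=[C:2](C)[NH2+:3]c2c1c(OCc1ccccc1)nc(SC)n2`. What happens here is the closure of a five-membered ring by a neighbouring heteroatom on a gold-bound alkyne. As drawn, C2-N3 forms while Au4-C2 breaks. Both geometries and energies rest on OrbMol v2, which is a neural network potential. The ligands on Au4 at the start include triphenylphosphine, and the alkyne carbons C2 and C5 share a side-on hold on the metal. C2 carries a methyl group, C5 sits on a pyrimidine ring, and the neighbouring ring carbon bears the amino group N3, while benzyloxy and methylthio groups occupy further ring positions. The complex carries a single positive charge overall, and the counterion was left out.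

The forecaster had the structures, the type of step, the method and a remark on the start, and no number. The forecaster reasoned that the cationic gold, though softened by the donating phosphine, still made the alkyne electrophilic, and that the metal would slip toward C5 as N3 attacked C2, ending as a sigma-bound vinyl gold on the side away from the incoming nitrogen. It judged the nucleophile poor, with the nitrogen's electrons spread into an electron-poor diazine ring that the benzyloxy and methylthio donors only partly offset. The forecaster counted the tight endo closure, an awkward approach to C2 and a strongly bending alkyne as added cost, and it judged that the methyl on C2 hindered a little while helping to carry positive charge, which together suggested a middling barrier, above that of a simple aliphatic amine. With no base present, the product had to keep its charge on an ammonium nitrogen attached to an electron-poor ring, yet the new carbon-nitrogen sigma bond, the strong gold-carbon sigma bond and the released alkyne strain pushed the other way, and the forecaster let these terms almost cancel in a slightly downhill step. It reasoned that a weak nucleophile and a near-thermoneutral step pointed to a central to slightly late saddle point, with the metal well slipped away from C2.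

OrbMol v2 approximates ωB97M-V/def2-TZVPD; a small network trained at this level on like steps corrected its electronic energies. The electronic energies hold no zero-point energy. The scale is gas-phase electronic energy, from the starting form. The step costs a 22.9 kcal/mol barrier. A single starting conformer underlies the barrier. For the barrier the forecast stood at 20.0 kcal/mol, 2.9 kcal/mol too low. The end lies 5.2 kcal/mol above the start, leaving 17.7 kcal/mol for the reverse step. On the end minus the start the forecaster said -4.0 kcal/mol, which is 9.2 kcal/mol too low. C2-N3 goes from 2.23 Å in the transition state to 1.52 Å at the end. The forecast of 1.98 Å for C2-N3 in the transition state proved 0.25 Å too short. Au4-C2 goes from 2.27 Å through 2.87 Å at the saddle to 3.13 Å. For Au4-C2 at the saddle the guess was 2.80 Å, 0.07 Å too short. Au4-C5 is 2.31 Å at the start, 2.10 Å at the saddle point and 2.06 Å at the end. At the transition state C5-C2 stands at 1.27 Å; it is 1.23 Å at the start and 1.34 Å at the end. At the transition state the angle Au4-C5-C2 comes to 115°; it is 72° at the start and 133° at the end. The angle P1-Au4-C5 is 169° both at the transition state and at the end. At the start Au4-P1 is 2.30 Å, at the transition state 2.30 Å, at the end 2.31 Å.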